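Two drawings lie in front of me: `CC(C)[NH:11][CH:5]=O>>CC(C)[N:11]=[C:5]=O.[H][H]` and `C[CH:10]([CH3:9])[CH:6](N)[CH:8]=O>>C/[CH:10]=[CH:6]\N.O=[CH:8][CH3:9]`. I read them in that order and call them the first reaction and the second reaction.

I start with the first reaction. What goes in is `CC(C)[NH:11][CH:5]=O`, a formamide. An isopropyl group sits on the nitrogen N11. N11 also carries a hydrogen of its own, H11. The carbonyl carbon C5 is bonded to N11, to the oxygen and to a hydrogen, H5. I count neighbours: N11 has three and C5 has three. The two named hydrogens sit on adjacent atoms, one on N11 and one on C5. None of the isopropyl atoms carries a label. I leave that group aside.

Now the bonds. N11-H11 breaks. C5-H5 breaks. H11-H5 forms. N11-C5 rises to a double bond. I check that against the right side of the arrow. There stands `CC(C)[N:11]=[C:5]=O`, an isocyanate that keeps the isopropyl group on N11. Beside it stands `[H][H]`, dihydrogen, made of H5 and H11. C5 now has two neighbours, N11 and the oxygen, with a double bond to each. N11 now has two neighbours as well, C5 and the isopropyl carbon. The bookkeeping closes. I fix that and move on to the path. At the saddle point the reacting atoms form a ring of four atoms: H5, H11, N11 and C5.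

Each barrier is counted from the minimum at the reactant end of the path; all stand at ωB97M-V/def2-TZVP on geometries from B3LYP-D3(BJ)/def2-SVP in the gas phase. Temperature 298.15 K; zero-point and thermal terms from a frequency calculation at B3LYP-D3(BJ)/def2-SVP. The first reaction's barrier in kcal/mol: electronic energy 84.2; with zero-point energy 77.4; enthalpy 77.5; free energy (harmonic, 1 atm) 77.3; free energy (low modes after Grimme, 1 M) 77.3.

I turn to the second reaction. What goes in is `C[CH:10]([CH3:9])[CH:6](N)[CH:8]=O`, an aldehyde. The formyl carbon C8 carries the oxygen and a hydrogen, and it sits on C6. C6 carries an amino group and a hydrogen, and it is bonded to C10. C10 carries a hydrogen, the methyl carbon C9 and another methyl group that has no label. The four labelled carbons run in a row: C8, C6, C10, C9. I count neighbours again: C6 has four and C10 has four.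

Now the bonds. C6-C8 breaks. C10-C9 breaks. C9-C8 forms. C6-C10 rises to a double bond. The methyl carbon C9 has changed partners, from C10 to C8. C8 has three neighbours at the start and three at the end, with C9 in the place of C6. It keeps its oxygen and its hydrogen, and that unit is `[CH3:9][CH:8]=O`, acetaldehyde. The other unit is `C/[CH:10]=[CH:6]\N`, an enamine. There C6 keeps its amino group and C10 keeps the unlabelled methyl group, and each of the two carbons has three neighbours. Every labelled atom here is a carbon. Each hydrogen stays on the atom that bears it in the drawing. At the saddle point C6, C8, C9 and C10 form a ring of four atoms.

The barrier of the second reaction, kind by kind, in kcal/mol: 88.6 (electronic energy), 86.1 (with zero-point energy), 85.9 (enthalpy), 86.8 (free energy, harmonic, 1 atm), 86.5 (free energy, low modes after Grimme, 1 M). A move of the standard state from 1 atm to 1 M changes neither free-energy barrier: one species goes in and one saddle point comes out in each reaction. Apart from the standard state, the last step moves the first reaction's barrier by 0.0 and the second's by -0.3 kcal/mol: the low modes' treatment after Grimme.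

I lay the two drawings next to each other. Each starting molecule has a carbonyl carbon that bears a hydrogen. Each holds an isopropyl unit, on a nitrogen in the first reaction and on a carbon in the second. Each reaction breaks two bonds, forms one and takes one single bond to a double bond. Each has four reacting atoms in its ring. The atoms of the rings are another matter. The ring of the first reaction holds two hydrogens, a carbon and a nitrogen. The ring of the second reaction holds four carbons. The ends look different too: an isocyanate and dihydrogen in one drawing, an enamine and acetaldehyde in the other. The amino group of the second reaction stands outside its ring. In much else the two differ as well. Reading the atoms of the two rings off the drawings, I note that in the first reaction a hydrogen is among the atoms whose bonds form or break, in the second reaction none is; both start from one molecule and end as more than one; the two are paired because their electronic barriers lie within 5.0 kcal/mol, their heavy atoms within three, they share no molecule and are not of one class. In electronic energy the second reaction's barrier is the higher by 4.4 kcal/mol, in free energy (low modes after Grimme, 1 M) by 9.2 kcal/mol: the gap has grown by 4.8 kcal/mol. Step by step, the first reaction's barrier less the second's changes by -4.3 with zero-point energy, by +0.3 on the way to enthalpy, by -1.1 on the way to free energy and by +0.3 kcal/mol in the last step; a plus raises the first reaction's barrier against the second's. The largest of the four parts is that of zero-point energy; in 81 of every 100 pairs of this kind (a hydrogen at the changing bonds in one reaction alone; both from one molecule to more than one) chosen as this one is, computed alike, in which one step leads at all, the same step leads. Adding zero-point energy moves the first reaction's barrier by -6.8 and the second reaction's by -2.5 kcal/mol: the first reaction's step is the lower.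

C5-H5 is the bond from the carbonyl carbon of the formamide to its hydrogen, and that carbon stands right beside N11.

Counted off the drawings, the first reaction has nine bonds to hydrogen at its start and the second eleven. The first reaction has nine modes above 2,500 cm-1 in the reactant and seven at the saddle point; the second has eleven and eleven; in both the first count equals the number of bonds to hydrogen atoms; the first reaction has two such modes fewer at its saddle point and two bonds to hydrogen that break, C5-H5 and N11-H11; the second reaction has none fewer and none that breaks. Of the two zero-point steps the modes above 2,500 cm-1 give -9.4 in the first reaction and +0.6 kcal/mol in the second, the lower in the first reaction; all other modes together give +2.6 in the first and -3.1 kcal/mol in the second. As in 82 of 100 pairs of this kind, the reaction with a hydrogen among the atoms whose bonds form or break has the lower zero-point step; this share is counted over all pairs of the kind, and asks only which zero-point step is the lower. The modes above 2,500 cm-1 are the stretches of the bonds to hydrogen; in the first reaction the two bonds to hydrogen that break have no such stretch at the saddle point, and these stretches' zero-point energy comes off the barrier; all other modes together close again 5.7 kcal/mol of the gap of 10.0 kcal/mol that the modes above 2,500 cm-1 put between the two zero-point steps.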